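Which bonds change in the step `COC(=O)[C:2](C#N)=[N+:9]=[N-:6].C1CC1[C:8]#[CH:7]>>COC(=O)[C@@:2]1(C#N)[N:9]=[N:6][C:8](C2CC2)=[CH:7]1`, and how high is its barrier? The reacting carbon of the diazo compound, C2, carries a methyl ester group and a cyano group and bears no hydrogen. C2 is drawn with a double bond to N9, which has a formal positive charge, and N9 is drawn with a double bond to the terminal N6, which has a formal negative charge. In the alkyne, a three-membered carbon ring sits on C8, and the terminal carbon C7 bears one hydrogen. The step drawn here, read from left to right, is a 1,3-dipolar cycloaddition of a diazo compound to an alkyne.

Two bonds form, and each joins an end of the three-atom chain C2, N9, N6 to an end of the alkyne unit. The diazo carbon C2 bonds to C7, the alkyne carbon with the hydrogen, and C2-C7 is a new bond. The terminal nitrogen N6 bonds to C8, the alkyne carbon with the three-membered ring, and N6-C8 is a new bond. C2-N9 drops to a single bond. C7-C8, drawn as a triple bond in the alkyne, drops to a double bond. N9-N6 is drawn as a double bond on both sides of the arrow.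

What is new in the product is a ring of five atoms as drawn, closed by C2-C7 and N6-C8. C2 now bears the ester group, the cyano group, N9 and C7, and it is a stereocentre as drawn. N9 and N6 carry no formal charge.

The geometries come from B3LYP-D3(BJ)/def2-SVP; the barriers, electronic energies in the gas phase, count from the separated molecules. This step's barrier reads 16.6 kcal/mol at B3LYP-D3(BJ)/def2-SVP and 21.5 kcal/mol at ωB97M-V/def2-TZVP, a move by +4.9 kcal/mol. Eight of ten of the 226 steps of its class computed alike show a move between +2.8 kcal/mol and +6.4 kcal/mol, with a median of +3.7 kcal/mol: this step lies inside that span. What to allow for on a next step of this class computed alike: 2.7 kcal/mol around the barrier at B3LYP-D3(BJ)/def2-SVP with the class's median added, as in eight of ten or more of these steps. Tried on this step: 20.3 kcal/mol expected, 21.5 kcal/mol found at ωB97M-V/def2-TZVP: off by 1.2 kcal/mol, inside the allowance.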